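How high is the barrier of this step, and which of its numbers should I quote?

Let us start from the drawing: `C[C:9](=[O:8])[CH:4]=[C:3]=[O:10].FC(F)(F)[C:2]#[CH:7]>>C[c:9]1[o:8][c:2](C(F)(F)F)[cH:7][c:3](=[O:10])[cH:4]1`. In `C[C:9](=[O:8])[CH:4]=[C:3]=[O:10]` a methyl group sits on the carbonyl carbon C9, which carries O8. Next to C9 stands the methine carbon C4, and C4 is joined to C3, the ketene carbon that carries O10. In `[CH:7]#[C:2]C(F)(F)F` the trifluoromethyl group sits on the alkyne carbon C2, and the other alkyne carbon, C7, carries a hydrogen. Two bonds form, O8-C2 and C3-C7. The product `Cc1cc(=O)cc(C(F)(F)F)o1` holds a six-membered ring. The step drawn here, read from left to right, is a [4+2] cycloaddition of an alpha-oxoketene with an alkyne to a 4H-pyran-4-one.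

Before any numbers, consider what a forecaster made of these structures. The forecaster reasoned that the trifluoromethyl group would pull electron density out of the alkyne. It reasoned that such an alkyne would be a poor nucleophilic partner for an already electron-poor ketene. The forecaster assumed that alkynes were stiffer and less polarizable partners than alkenes. A barrier clearly above that of a ketene adding to an alkene was expected on those grounds. The forecaster pictured a high-energy ketene and an alkyne triple bond being traded for two sigma bonds and a conjugated ring. That trade should leave the step very downhill.

Now for the numbers: the level is ωB97M-V/def2-TZVP//B3LYP-D3(BJ)/def2-SVP in the gas phase and the energies are given in electronic energy, unless something else is named; a barrier is counted from the separated molecules. The calculation finds a barrier of 22.7 kcal/mol in electronic energy above the separated molecules at ωB97M-V/def2-TZVP//B3LYP-D3(BJ)/def2-SVP in the gas phase. On the height of this saddle point, the blind forecast of 27.0 kcal/mol for the barrier in electronic energy above the separated molecules at ωB97M-V/def2-TZVP//B3LYP-D3(BJ)/def2-SVP in the gas phase was 4.3 kcal/mol too high.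

Next, the kind of energy. Zero-point energy brings us to a barrier of 23.6 kcal/mol in electronic energy with zero-point energy above the separated molecules at ωB97M-V/def2-TZVP//B3LYP-D3(BJ)/def2-SVP in the gas phase. The enthalpy scale carries a barrier of 23.1 kcal/mol in enthalpy above the separated molecules at ωB97M-V/def2-TZVP//B3LYP-D3(BJ)/def2-SVP in the gas phase. The free energy of activation is the difference in Gibbs free energy between the transition state and the starting point. With harmonic vibrations, the computed value is a barrier of 35.4 kcal/mol in free energy (harmonic, 1 atm) above the separated molecules at ωB97M-V/def2-TZVP//B3LYP-D3(BJ)/def2-SVP in the gas phase. Treating the low modes separately brings a barrier of 36.3 kcal/mol in free energy (low modes after Grimme, 1 atm) above the separated molecules at ωB97M-V/def2-TZVP//B3LYP-D3(BJ)/def2-SVP in the gas phase. Changing the standard state as well leaves a barrier of 34.4 kcal/mol in free energy (low modes after Grimme, 1 M) above the separated molecules at ωB97M-V/def2-TZVP//B3LYP-D3(BJ)/def2-SVP in the gas phase.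

Then ask where the count begins. The two molecules also form a complex at the reactant end of the path, and that minimum is a starting point of its own. From there the climb comes to a barrier of 26.4 kcal/mol in electronic energy above the complex of the two partners at ωB97M-V/def2-TZVP//B3LYP-D3(BJ)/def2-SVP in the gas phase.

Last, where does the step lead? The step has a -60.3 kcal/mol reaction energy in electronic energy between the separate, relaxed molecules of the two sides at ωB97M-V/def2-TZVP//B3LYP-D3(BJ)/def2-SVP in the gas phase. The blind forecast of -55.0 kcal/mol for the reaction energy in electronic energy between the separate, relaxed molecules of the two sides at ωB97M-V/def2-TZVP//B3LYP-D3(BJ)/def2-SVP in the gas phase was 5.3 kcal/mol too high. The path shows a -56.7 kcal/mol reaction energy in electronic energy between the minima at the two ends of the path at ωB97M-V/def2-TZVP//B3LYP-D3(BJ)/def2-SVP in the gas phase.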